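Student: What happens when the hydrogen on a ring carbon of `Cn1nc[cH:4][n:2]1` moves over to the nitrogen beside it, and how high is that climb?

Tutor: Let us begin where somebody with only the drawings would begin. The forecaster thought at once of a hydrogen shift between two neighbouring ring atoms. The drawings show what must change. C4-H4 breaks. N2-H4 forms. The five-membered ring itself stays closed, the methyl group remains on its own nitrogen, and the whole step reads `Cn1nc[cH:4][n:2]1>>CN1[N-]C=[C+:4][NH:2]1`. In the product, `CN1[N-]C=[C+:4][NH:2]1`, C4 is drawn with a positive formal charge and without its hydrogen, and the other ring nitrogen next to the methylated one is drawn with a negative formal charge. C4, N2 and H4 make a ring of three atoms at the transition state.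

From there the forecaster reasoned that the hydrogen would have to be held by both of its partners at once in that tight arrangement. It reasoned that the orbitals of the bond to carbon and the lone pair on nitrogen should be poorly aligned for such a transfer. The forecaster argued that the stabilisation of the ring would be given up on the way to a carbene-like product, so the barrier was expected to be costly. The forecaster judged the product to lie high above the reactant, and it reasoned that the transition state should therefore look like the product. It expected the bond to carbon to be clearly stretched, while the new bond to nitrogen should already be close to its final length.

Now to the calculation, starting with geometry. For the bond that gives way, the calculation gives C4-H4 at 1.09 Å at the reactant end of the path. At the saddle point it gives lengths of 1.18 Å for N2-H4 and 1.39 Å for C4-H4 at the transition state. The bond to nitrogen ends as N2-H4 at 1.02 Å at the product end of the path. The motion across the top is marked by a single imaginary frequency of 1526i cm-1.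

How far have the two bonds come at that point? A word on definitions is needed: the charges are IAO charges and the bond orders are of Wiberg's kind, in the IAO basis, at B3LYP-D3(BJ)/def2-SVP. The calculation gives an N2-H4 bond order of 0.51 at the transition state and a C4-H4 bond order of 0.36. As a measure of progress, on average the two forming and breaking bonds stand at 60% of their change in bond order. As for the course of the path, along the path the bonds change in one stage.

Your second question was about the height. The convention is this: energies are given in electronic energy at M06-2X/def2-TZVP//B3LYP-D3(BJ)/def2-SVP in the gas phase, unless something else is named, and a barrier is counted from the minimum at the reactant end of the path. The calculation gives a barrier of 85.9 kcal/mol in electronic energy above the minimum at the reactant end of the path at M06-2X/def2-TZVP//B3LYP-D3(BJ)/def2-SVP in the gas phase. For the step as a whole it gives a reaction energy of 52.7 kcal/mol in electronic energy between the minima at the two ends of the path at M06-2X/def2-TZVP//B3LYP-D3(BJ)/def2-SVP in the gas phase.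

That leaves the guesses, one at a time. On the position of the saddle point, the blind forecast that the transition state would be late holds: the saddle point is late. On the bond to nitrogen, the blind forecast of 1.30 Å for N2-H4 at the transition state came out 0.12 Å too long, which counts as a hit. On the bond to carbon, the forecast of 1.38 Å for C4-H4 came out 0.01 Å too short, which counts as a hit. On the height, the blind forecast of 77.0 kcal/mol for the barrier in electronic energy above the minimum at the reactant end of the path at M06-2X/def2-TZVP//B3LYP-D3(BJ)/def2-SVP in the gas phase came out 8.9 kcal/mol too low.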